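`C/[N:7]=[N+:3](\C)[N-:5]C(=O)C(F)(F)F.FC(F)[C:2]#[CH:6]>>C[N:7]1[N:3](C)[N:5](C(=O)C(F)(F)F)[C:2](C(F)F)=[CH:6]1`

`C/[N:7]=[N+:3](\C)[N-:5]C(=O)C(F)(F)F.C[C:2]#[CH:6]>>C[N:7]1[N:3](C)[N:5](C(=O)C(F)(F)F)[C:2](C)=[CH:6]1`

One class holds both reactions shown: taken from left to right as drawn, either one is a 1,3-dipolar cycloaddition of an azimine to an alkyne.

Both reactions share one partner on the left-hand side, the azimine `C/[N:7]=[N+:3](\C)[N-:5]C(=O)C(F)(F)F`, which holds a chain of three nitrogen atoms, N7, N3 and N5. N7 carries a methyl group and is joined to N3 by a double bond; N3 carries a methyl group and a formal positive charge; N5 carries a formal negative charge and a trifluoroacetyl group. Beside the azimine stands a terminal alkyne with the triple bond C6-C2: C6 bears a hydrogen atom, and C2 bears the group that varies. That group is a difluoromethyl group in the difluoromethyl member, `[CH:6]#[C:2]C(F)F`, and a methyl group in the methyl member, `[CH:6]#[C:2]C`. The right-hand side of each reaction is a single molecule, `C[N:7]1[CH:6]=[C:2](C(F)F)[N:5](C(=O)C(F)(F)F)[N:3]1C` in the difluoromethyl member and `C[C:2]1=[CH:6][N:7](C)[N:3](C)[N:5]1C(=O)C(F)(F)F` in the methyl member, with a ring of five atoms: N7, N3, N5, C2 and C6. In both members, two bonds form: N7-C6 and N5-C2. N7-N3 drops to a single bond, C6-C2 stands as a double bond, and the formal charges on N3 and N5 are gone. The varied group sits directly on C2, an atom whose bonds change: on the left-hand side it is attached to an alkyne carbon, on the right-hand side to the ring carbon bonded to N5 and C6.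

Reaction energies are ranked with their signs, the more negative being the lower, and not ranked at 1.0 kcal/mol or less apart; at neither level is a structure relaxed again: reactants and products stand as optimised at B3LYP-D3(BJ)/def2-SVP; for both members the reaction energy is taken between the separate, relaxed molecules of the two sides, right-hand side less left-hand side; the four reaction energies are electronic energies, computed for the gas phase.

At B3LYP/def2-SVP, -61.7 kcal/mol is computed as the reaction energy of the difluoromethyl member, -56.6 kcal/mol as that of the methyl member, so that the difluoromethyl member lies 5.1 kcal/mol lower.

Taken at B3LYP-D3(BJ)/def2-SVP, the reaction energy is -69.6 kcal/mol in the difluoromethyl member's case and -64.5 kcal/mol in the methyl member's, so that the difluoromethyl member lies 5.1 kcal/mol lower.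

Subtracting the difluoromethyl member's reaction energy from the methyl member's gives the energy of a formal exchange: the methyl member's reaction forwards, the difluoromethyl member's backwards.

As the level changes, the difluoromethyl member's reaction energy shifts by -7.9 kcal/mol, the methyl member's by -7.9 kcal/mol; the difference is +5.1 kcal/mol both times: unchanged to the tenth.

In this class, where 590 pairs of 390 reactions are counted, signs aside, the median is 8.0 kcal/mol for a reaction energy's shift and 0.5 kcal/mol for a difference's change, and 0.9 kcal/mol bounds the change in eight pairs out of ten; a lower member is named at B3LYP/def2-SVP in 477 pairs; at B3LYP-D3(BJ)/def2-SVP that member stays lower in 439, gives way in none, and the call is too close in 38; the pairs counted for the class include this pair.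

Looking ahead to the next pair of this class, no correction is applied: the difference at B3LYP/def2-SVP is taken over at B3LYP-D3(BJ)/def2-SVP, and eight times out of ten that misses by 0.9 kcal/mol or less; the lower member stays the lower in 439 of 477 pairs that can be ranked; a difference changes by 0.5 kcal/mol in the median, a reaction energy on its own shifts by 8.0 kcal/mol: at least twice as much; what is measured is the change of level, not the error of either level.

In this pair the difference is the same to the tenth at both settings, within the rule's 0.9 kcal/mol; the ranking is the same both times: the difluoromethyl member lies lower at B3LYP/def2-SVP and at B3LYP-D3(BJ)/def2-SVP.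

How often such an estimate holds was counted on some computed cases of the class; for further cases it may hold less often.

The reaction energies are better taken from ωB97M-V/def2-TZVP, which on the same geometries gives -65.8 kcal/mol for the difluoromethyl member and -61.5 kcal/mol for the methyl member.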